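`C[C:2]1(C)[CH:9]=[CH:5][CH:1]=[CH:8][S:4]1>>C[C:2](C)=[CH:9]/[CH:5]=[CH:1]\[CH:8]=[S:4]`

`CC(C)[C:9]1=[CH:5][CH:1]=[CH:8][S:4][C:2]1(C)C>>CC(C)[C:9](/[CH:5]=[CH:1]\[CH:8]=[S:4])=[C:2](C)C`

Taken from left to right as drawn, the one reaction is a six-electron ring opening of a 2H-thiopyran, in which the bond from sulfur to the saturated ring carbon breaks, to an open-chain thiocarbonyl compound with a cis middle double bond and so is the other.

The single change between the two reactions lies on C9: the hydrogen member carries a hydrogen atom there, the isopropyl member an isopropyl group. On the left-hand side of each reaction stands a six-membered ring of S4, C2, C9, C5, C1 and C8, in which C2 bears two methyl groups and the double bonds are C9-C5 and C1-C8. On the right-hand side of each stands an open chain with S4 at one end and C2 at the other. The S4-C2 bond breaks, and it is the one bond that is gone from the drawing. S4-C8 rises to a double bond, the thiocarbonyl end of the chain. C5-C1 rises to a double bond, the cis middle double bond. C2-C9 rises to a double bond as well. C9-C5 and C1-C8 each drop to a single bond. The changed group therefore sits on an atom whose bonds change, on both sides. On the left-hand side C9 stands next to C2, an end of the bond that breaks. On the right-hand side S4 lies four bonds along the chain from C9.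

A difference of 1.0 kcal/mol or less is too close to call; above that, the lower reaction energy is the more negative or less positive one; only the kind of energy changes; level and medium stay B3LYP-D3(BJ)/def2-SVP and the gas phase; one definition serves both members: right-hand side less left-hand side, taken between the reactant and the product, each at its lowest located minimum; reactants and products keep the structures optimised at B3LYP-D3(BJ)/def2-SVP, where their harmonic frequencies are computed as well; the conditions behind a free energy are an ideal gas at 1 atm for each molecule, and 298.15 K.

For the reaction energy in electronic energy the calculation returns 10.9 kcal/mol for the hydrogen member and 15.6 kcal/mol for the isopropyl member: a difference of 4.7 kcal/mol, and the hydrogen member lies lower.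

Taken in free energy, the reaction energy is 7.8 kcal/mol in the hydrogen member's case and 12.2 kcal/mol in the isopropyl member's; the difference comes to 4.4 kcal/mol, and the lower value belongs to the hydrogen member.

Subtracting the hydrogen member's reaction energy from the isopropyl member's gives the energy of a formal exchange: the isopropyl member's reaction forwards, the hydrogen member's backwards.

The hydrogen member's reaction energy shifts by -3.1 kcal/mol between electronic energy and free energy; the isopropyl member's shifts by -3.4 kcal/mol; the difference reads +4.7 kcal/mol in electronic energy and +4.4 kcal/mol in free energy and so changes by 0.3 kcal/mol.

For 222 pairs from 205 reactions of the class, 0.3 kcal/mol is the median size of a difference's change, 2.8 kcal/mol that of a reaction energy's shift; in eight pairs out of ten the change is 0.6 kcal/mol or less; a lower member is named in electronic energy in 181 pairs; in free energy that member stays lower in 171, gives way in none, and the call is too close in 10; this pair is part of that count.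

Looking ahead to the next pair of this class, the difference in free energy can be put equal to the one in electronic energy, a rule that is off by 0.6 kcal/mol or less eight times out of ten; of the 181 ranked pairs the ranking survives in 171; single reaction energies are shifted at least twice as much, 2.8 kcal/mol against 0.3 kcal/mol in the median; whether the harmonic treatment is right in itself, these counts do not say.

For this pair the rule is off by 0.3 kcal/mol, a miss within the 0.6 kcal/mol that covers eight pairs in ten; the hydrogen member stays the lower member, in electronic energy and in free energy.

How often such an estimate holds was counted on some computed cases of the class; for further cases it may hold less often.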